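`CS(=O)(=O)[N:5]=[N+:2]=[N-:8].CO/[CH:6]=[CH:9]/C#N`

On one side of the drawing a methylsulfonyl group sits on N5, at one end of a chain of three nitrogens, N5, N2 and N8. On the other side a methoxy group sits on C6 and a cyano group sits on C9, and these two carbons share a double bond. The whole step reads `CS(=O)(=O)[N:5]=[N+:2]=[N-:8].CO/[CH:6]=[CH:9]/C#N>>CO[C@@H:6]1[N:5](S(C)(=O)=O)[N:2]=[N:8][C@H:9]1C#N`. Partner A is `CS(=O)(=O)[N:5]=[N+:2]=[N-:8]`, which bears N2, N5 and N8, and partner B is `CO/[CH:6]=[CH:9]/C#N`, which bears C6 and C9.

The step drawn here, read from left to right, is a 1,3-dipolar cycloaddition of an azide to an alkene.

What has to change? N5 joins C6 and N8 joins C9, and these are the two bonds that form. C6-C9 drops to a single bond, and N5-N2 drops to a single bond as well. The product holds a ring of five atoms, with the methoxy group and the cyano group on neighbouring ring carbons. Nothing breaks outright. What stays open is whether the two new bonds grow in step, which partner gives electrons, and what all of this costs.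

How long are the new bonds at the saddle point? The optimised structure has 2.18 Å for N5-C6 and 2.03 Å for N8-C9 at the transition state. In the finished ring stand an N5-C6 distance of 1.47 Å at the product end of the path and an N8-C9 distance of 1.50 Å.

How far has each bond come? For this question, the charges are IAO charges and the bond orders are of Wiberg's kind, in the IAO basis, at B3LYP-D3(BJ)/def2-SVP. The bond order of N5-C6 at the transition state, 0.27, is smaller than that of N8-C9, 0.44. In terms of progress, N5-C6 has covered 29% of the way to its product bond order at the transition state, and N8-C9 has covered 46% of the way to its product bond order. Along the path N8-C9 changes before N5-C6.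

Does the path stop at an intermediate between the two closures? The path has a single stage.

Where does the saddle point lie between the two ends? The transition state is early, and on average the two forming bonds stand at 38% of their change in bond order at the transition state.

Which partner gives electrons? Partner B has given up 0.21 e of charge at the transition state, and partner A has taken up 0.21 e of charge at the transition state.

How high is the barrier? The setting, unless another is named: electronic energy, ωB97X-D/def2-TZVP//B3LYP-D3(BJ)/def2-SVP, the gas phase, with a barrier measured from the complex of the two partners. The climb comes out as a barrier of 25.5 kcal/mol at ωB97X-D/def2-TZVP//B3LYP-D3(BJ)/def2-SVP in the gas phase, in electronic energy, above the complex of the two partners.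

What does it cost to bend each partner into shape, and what comes back once they meet? The electronic distortion energy of partner B at B3LYP-D3(BJ)/def2-SVP in the gas phase, 10.9 kcal/mol, is smaller than that of partner A, 30.0 kcal/mol. Against this stands an electronic interaction energy of -29.3 kcal/mol between the two distorted partners at the transition state at B3LYP-D3(BJ)/def2-SVP in the gas phase.

Where does the step end? The calculation places the product at a -11.4 kcal/mol reaction energy at ωB97X-D/def2-TZVP//B3LYP-D3(BJ)/def2-SVP in the gas phase, in electronic energy, between the minima at the two ends of the path.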